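`CC(C)/[CH:7]=[S+:9]/[O-:5].CCOC(=O)[C:4]#[CH:2]`

Two bonds have to be made: C7-C2, which joins the carbon bearing the isopropyl group to the hydrogen-bearing end of the alkyne, and O5-C4, which joins the oxygen end of the sulfine to the alkyne carbon bearing the ester group. In the same step, C7-S9 drops to a single bond and C2-C4 goes from a triple to a double bond. The whole change, with labels on the atoms that take part, is `CC(C)/[CH:7]=[S+:9]/[O-:5].CCOC(=O)[C:4]#[CH:2]>>CCOC(=O)[C:4]1=[CH:2][C@@H:7](C(C)C)[S:9][O:5]1`.

One partner is the sulfine `CC(C)/[CH:7]=[S+:9]/[O-:5]`, a chain of carbon, sulfur and oxygen. C7 carries one hydrogen and an isopropyl group. S9 carries a formal positive charge, and O5, which is bonded to S9 alone, carries a formal negative charge. As drawn, the isopropyl group stands trans to O5 across the carbon-sulfur double bond.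

The other partner is ethyl propiolate, `CCOC(=O)[C:4]#[CH:2]`, a terminal alkyne. C2 is its end carbon and carries a hydrogen. C4 is the inner carbon and carries the ethyl ester group, attached through the carbonyl carbon.

The product is `CCOC(=O)[C:4]1=[CH:2][C@@H:7](C(C)C)[S:9][O:5]1`, a five-membered ring of three carbons, one sulfur and one oxygen. Read round the ring, the atoms run O5, C4, C2, C7, S9 and back to O5. The formal charges on S9 and O5 are gone. The one double bond in the ring lies between C4 and C2. The ethyl ester group stays on C4, which now carries O5 as well. C2 keeps its hydrogen. C7 keeps its hydrogen and its isopropyl group, lies between C2 and S9, and is a stereocentre in the product as drawn. S9 lies between C7 and O5 and carries no group of its own.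

A card of this reaction's class is counted over 44 reactions that we have computed ourselves, each with a path that joins its two ends; each is, as drawn, a 1,3-dipolar cycloaddition of a sulfine (a thiocarbonyl oxide) to an alkyne; all of them are computed here along the path that bonds the substituted carbon of the alkyne to the oxygen end of the dipole, and vary in the group trans to the oxygen on the thiocarbonyl S-oxide's hydrogen-bearing carbon and in the group on the triple bond. At ωB97M-V/def2-TZVP//B3LYP-D3(BJ)/def2-SVP in the gas phase, all energies are electronic; a barrier counts from the separated molecules. The card's barriers have a median of 17.9 kcal/mol; eight of ten lie between 15.9 kcal/mol and 20.4 kcal/mol. With each member left out in turn, the median of the others misses its barrier by 1.3 kcal/mol on the mean and comes within two kcal/mol for 75% of them. For this reaction the estimate, the median of the other members, is 17.9 kcal/mol. Its calculated barrier is 18.8 kcal/mol. Among the card's barriers this one lies inside the span that holds eight of ten. The estimate came out 0.9 kcal/mol too low, a miss about as large as the card's mean error of 1.3 kcal/mol. At the saddle point, C7-C2 measures 2.06 Å to 2.24 Å in eight of ten of the card's reactions, 2.10 Å by the card's estimate and 2.06 Å in the calculation; O5-C4 measures 2.13 Å to 2.42 Å in eight of ten of the card's reactions, 2.35 Å by the card's estimate and 2.38 Å in the calculation. As judged by how far its bonds have changed, the saddle point is early.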